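A: Begin at the reactant end of the path, with every bond still as drawn: `C/[CH:8]=[CH:1]\[CH2:6][O:5]/[CH:9]=[CH:2]/[N+](=O)[O-]`. O5 links the methylene C6 to the vinyl carbon C9. C9 is doubly bonded to C2, and C2 carries the nitro group. On the other side C6 is joined to C1, C1 is doubly bonded to C8, and C8 bears the methyl group.

B: And the product?

A: `C[C@@H:8]([CH:1]=[CH2:6])[C@@H:2]([N+](=O)[O-])[CH:9]=[O:5]`. C2-C8 forms and O5-C6 breaks. As drawn, C9-O5 rises to a double bond and C6-C1 rises to a double bond. C2-C9 drops to a single bond, and C1-C8 drops to a single bond too. The outcome is an aldehyde with a vinyl group next to two new stereocentres, C8 and C2.

B: Count the reacting atoms for me.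

A: C2, C9, O5, C6, C1, C8. At the transition state they form a ring of six atoms, and its shape in the calculation is a boat.

B: Then my questions. Do the new carbon-carbon bond and the old carbon-oxygen bond change in step, or one after the other? Where on the path does the top lie? How high is it?

A: Two conventions are needed for all of that. On the bonding, the charges are IAO charges and the bond orders are of Wiberg's kind, in the IAO basis. On the energies, barriers are counted from the minimum at the reactant end of the path; unless something else is named they are given in electronic energy, in the gas phase, at B3LYP-D3(BJ)/def2-SVP.

B: Take a point on the reactant side of the path and look at both ends of the ring, the gap from C2 to C8 and the link from O5 to C6.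

A: In the computed path, 24% into the stretch of the path in which the bonds change, the electronic energy at B3LYP-D3(BJ)/def2-SVP in the gas phase stands at 26.8 kcal/mol above the minimum at the reactant end of the path; C2-C8 is 2.64 Å long (bond order 0.09), O5-C6 is 1.84 Å long (0.56).

B: So much for that point. What is the sequence over the whole path?

A: The bond orders settle it: along the path C2-C8 lags behind O5-C6.

B: Can each bond be given its own mark?

A: Yes. For the breaking bond, O5-C6 reaches half of its change at 31% of the stretch of the path in which the bonds change. For the forming one, C2-C8 reaches half of its change at 63% of that stretch.

B: And the top itself?

A: By the same scale, the transition state comes at 42% of that stretch.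

B: Its height?

A: The geometry's own level yields a 30.0 kcal/mol barrier in electronic energy above the minimum at the reactant end of the path at B3LYP-D3(BJ)/def2-SVP in the gas phase. Single points on the same structures yield a 36.1 kcal/mol barrier in electronic energy above the minimum at the reactant end of the path at ωB97M-V/def2-TZVP//B3LYP-D3(BJ)/def2-SVP in the gas phase.

B: Now go past the top, toward the aldehyde. Look again at the same two distances, and at the energy.

A: On the product side, 73% into the stretch of the path in which the bonds change, the electronic energy at B3LYP-D3(BJ)/def2-SVP in the gas phase stands at 21.0 kcal/mol above the minimum at the reactant end of the path; C2-C8 is 2.07 Å long (bond order 0.61), O5-C6 is 2.36 Å long (0.08).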